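On seeing `COC[NH2+:9][BH3-:3].COC[CH:4]=[O:1]>>COC[NH:9][BH2:3].COC[CH2:4][OH:1]`, the forecaster thought of a single cyclic motion of two hydrogens. The step drawn here, read from left to right, is a transfer of two hydrogens from an amine borane to a carbonyl group. Partner A is `[BH3-:3][NH2+:9]COC`, which bears H3, B3, H9 and N9, and partner B is `COC[CH:4]=[O:1]`, which bears O1 and C4.

The drawing settles what has to change. Partner A has the methoxymethyl group on N9, and it carries H3 on B3 and H9 on N9. Partner B is an aldehyde with the methoxymethyl group on C4. As drawn, H3 leaves B3 for C4, and H9 leaves N9 for O1. Two bonds form, H3-C4 and H9-O1, and two break, B3-H3 and H9-N9. C4-O1 drops to a single bond.

The forecaster pictured H3 moving as a hydride and H9 moving as a proton in the same motion. It reasoned that the two arriving at opposite ends of one polar carbonyl would avoid the charge separation of a stepwise path. The forecaster judged that the methoxymethyl group on nitrogen would make the nitrogen-hydrogen bond more acidic and the boron hydride less hydridic, and that the two effects would roughly offset. The forecaster reasoned that the same group beside C4 would make the aldehyde a slightly better hydride acceptor. The aldehyde should reach the cyclic arrangement easily. The forecaster concluded that these groups would change the barrier only mildly. The forecaster guessed one figure for that barrier.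

The geometry came next in the forecast. The forecaster reasoned that the hydride transfer would be the more advanced part because the boron-hydrogen bond would be weak and long, and that the proton would follow once O1 gained negative charge. The forecaster guessed a length for each of the forming bonds H3-C4 and H9-O1. The forecaster reasoned that both transfers would be partway along, and that a moderately exothermic reaction would put the transition state roughly midway between the two ends.

The first thing to ask of the calculation is the height of the climb. Here the level is ωB97X-D/def2-TZVP//B3LYP-D3(BJ)/def2-SVP in the gas phase, energies are told in electronic energy and a barrier is measured from the separated molecules, save where something else is named. The drawn change carries a reaction energy that comes to -27.0 kcal/mol in electronic energy between the separate, relaxed molecules of the two sides at ωB97X-D/def2-TZVP//B3LYP-D3(BJ)/def2-SVP in the gas phase. One figure for the climb is a barrier that comes to 2.7 kcal/mol in electronic energy above the separated molecules at M06-2X/def2-TZVP//B3LYP-D3(BJ)/def2-SVP in the gas phase. The second figure is a barrier that comes to 3.6 kcal/mol in electronic energy above the separated molecules at ωB97X-D/def2-TZVP//B3LYP-D3(BJ)/def2-SVP in the gas phase. The blind forecast of 17.0 kcal/mol for the barrier in electronic energy above the separated molecules at ωB97X-D/def2-TZVP//B3LYP-D3(BJ)/def2-SVP in the gas phase proved 13.4 kcal/mol too high.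

What does the climb cost each molecule? The electronic distortion energy of partner B at B3LYP-D3(BJ)/def2-SVP in the gas phase, 15.8 kcal/mol, is smaller than that of partner A, 18.1 kcal/mol. The same structure holds an electronic interaction energy of -36.1 kcal/mol between the two distorted partners at the transition state at B3LYP-D3(BJ)/def2-SVP in the gas phase.

Now the geometry. The path has a single stage, and its saddle point has a single imaginary frequency of 617i cm-1. In that motion, H3-C4 makes up 43% of the stretching of the four forming and breaking bonds in the imaginary mode, and H9-O1 makes up 28% of the stretching of the four forming and breaking bonds in the imaginary mode.

At carbon, the optimised structure has an H3-C4 distance of 1.38 Å at the transition state. The forecast of 1.45 Å for H3-C4 proved 0.07 Å too long, which counts as a hit. For scale, the same bond ends with an H3-C4 distance of 1.11 Å at the product end of the path.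

At oxygen, the computed structure has an H9-O1 distance of 1.40 Å at the transition state. The forecast of 1.40 Å for H9-O1 proved exactly right, which counts as a hit. This bond finishes with an H9-O1 distance of 0.97 Å at the product end of the path.

The two bonds on partner A start from an H9-N9 distance of 1.03 Å at the reactant end of the path and a B3-H3 distance of 1.23 Å. The saddle point has an H9-N9 distance of 1.13 Å at the transition state and a B3-H3 distance of 1.37 Å.

A second measure comes next: charges are IAO charges and bond orders are Wiberg bond orders in the IAO basis, at B3LYP-D3(BJ)/def2-SVP. On partner A, the calculation has B3 with a charge of -0.36 e at the reactant end of the path and H3 with a charge of -0.05 e. The saddle point has B3 with a charge of -0.17 e at the transition state and H3 with a charge of 0.05 e. Partner B starts with C4 with a charge of 0.27 e at the reactant end of the path and O1 with a charge of -0.39 e. Its two atoms then carry C4 with a charge of 0.17 e at the transition state and O1 with a charge of -0.56 e.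

The two heavy-atom links of the ring of atoms stand at C4-O1 with a bond order of 1.37 and B3-N9 with a bond order of 0.90. How far has each transferring bond come? H3-C4 has made 45% of its change in bond order, and B3-H3 has made 48% of its change in bond order. H9-O1 has made 25% of its change in bond order, and H9-N9 has made 24% of its change in bond order. On average the four forming and breaking bonds stand at 36% of their change in bond order. The blind forecast that the transition state would be central does not hold: this is an early transition state.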